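`CO[B:9](OC)[C@@H:3]1[CH:4]=[CH:7][CH:8]=[C:1]1C>>CO[B:9](OC)[C@:1]1(C)[CH:3]=[CH:4][CH:7]=[CH:8]1`

`CO[B:9](OC)[C@H:3]1[CH:4]=[CH:7][CH:8]=[C:1]1c1ccncc1>>CO[B:9](OC)[C@@:1]1(c2ccncc2)[CH:3]=[CH:4][CH:7]=[CH:8]1`

The two reactions drawn here belong to one class: read from left to right, each is a [1,5]-sigmatropic shift of a boryl group around a cyclopentadiene ring.

The methyl member and the 4-pyridyl member share one reacting core: a five-membered carbon ring with two double bonds and one saturated ring carbon, which carries a dimethoxyboryl group. That saturated carbon is C3, bonded to a hydrogen, to the boron atom B9 and to its ring neighbours C1 and C4. The ring runs from C3 through C4, C7, C8 and C1 and closes back onto C3, with its double bonds between C4 and C7 and between C8 and C1. In both reactions B9-C1 forms and B9-C3 breaks, so the boron atom passes from C3 to the adjacent ring carbon C1, and its two methoxy groups stay on it. In the same step, C3-C4 rises to a double bond, C8-C7 rises to a double bond, C1-C8 drops to a single bond and C7-C4 drops to a single bond. The one group that differs stands directly on C1, a reacting atom that gains the bond to B9. In the methyl member this group is a methyl group; in the 4-pyridyl member it is a pyridine ring joined through the carbon para to its nitrogen. Each product is again a cyclopentadiene, now with C1 as the saturated ring carbon, bearing both B9 and the varied group, while C3 keeps its hydrogen and lies in the new double bond to C4.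

The level and the medium stay the same throughout: B3LYP-D3(BJ)/def2-SVP, in the gas phase; either member's barrier starts from the reactant at its lowest located minimum; each structure is optimised at B3LYP-D3(BJ)/def2-SVP, and the harmonic frequencies are computed on it at the same level; which barrier is the lower is said only for gaps over 1.0 kcal/mol; a free energy here means 298.15 K and an ideal gas at 1 atm for every molecule. The barriers in electronic energy are 21.0 kcal/mol for the methyl member and 21.9 kcal/mol for the 4-pyridyl member; with 0.9 kcal/mol between the two, the barriers are too close to call. The methyl member's barrier stands at 19.6 kcal/mol and the 4-pyridyl member's at 21.5 kcal/mol in free energy: the methyl member has the lower one, by 1.9 kcal/mol. From electronic energy to free energy the methyl member's barrier moves by -1.4 kcal/mol and the 4-pyridyl member's by -0.4 kcal/mol; the gap, the 4-pyridyl member's barrier less the methyl member's, goes from +0.9 kcal/mol to +1.9 kcal/mol: a move of 1.0 kcal/mol. Taking the counted pairs of the class together, 71 pairs of 53 reactions, 0.6 kcal/mol is the median size of a barrier's move and 0.3 kcal/mol that of a gap's; eight of ten gaps move by 0.7 kcal/mol or less; among the 45 pairs with a called gap in electronic energy the order is the same in free energy for 36, the other way round for none and too close to call for 9; the count holds this pair too. Where a further pair of the class comes in, the gap in free energy is estimated as the gap in electronic energy, plus or minus 0.7 kcal/mol in eight cases of ten; a barrier by itself moves by 0.6 kcal/mol in the median, at least twice as far as a gap (0.3 kcal/mol); none of these numbers says how accurate the harmonic treatment is. With 1.0 kcal/mol, the move of this pair's gap lies beyond the 0.7 kcal/mol that eight of ten keep; in electronic energy the two are too close to call; in free energy the methyl member has the lower barrier.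

How often such an estimate holds was counted on some computed cases of the class; for further cases it may hold less often.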